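`Clc1cccc(/[CH:9]=[CH:6]\[CH2:8][O:7][C:1]#[N:2])c1>>Clc1cccc([C@H:9]([N:2]=[C:1]=[O:7])[CH:6]=[CH2:8])c1`

`C1CCC(/[CH:9]=[CH:6]\[CH2:8][O:7][C:1]#[N:2])C1>>C1CCC([C@@H:9]([N:2]=[C:1]=[O:7])[CH:6]=[CH2:8])C1`

The two reactions shown share their class: either one, taken from left to right as drawn, is a [3,3]-sigmatropic rearrangement of an allylic cyanate or thiocyanate to an isocyanate or isothiocyanate.

One group separates the two structures: the 3-chlorophenyl member has a 3-chlorophenyl ring on C9 where the cyclopentyl member has a cyclopentyl ring. On the left-hand side each member is an allylic cyanate. C8 is a methylene carbon bound to O7, O7 is bound to C1 of the cyano group, and C9 and C6 are the two alkene carbons, with C6 joined to C8. On the right-hand side stands an isocyanate: C9 carries the nitrogen N2, and C6 and C8 form a vinyl group on C9. The bond changes are the same for both members. The right-hand side has a new bond N2-C9, and O7-C8 is lost. C1-O7 rises to a double bond, and C8-C6 rises to a double bond. C6-C9 drops to a single bond. N2-C1 is a triple bond on the left-hand side and a double bond on the right-hand side. The changed group sits directly on C9, an atom whose bonds change: on the left-hand side C9 is an alkene carbon, and on the right-hand side it is the carbon that bears N2.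

The four reaction energies are electronic energies, computed for the gas phase; lower means more negative or less positive, and a lower member is named only where the two differ by more than 1.0 kcal/mol; the same structures, those optimised at B3LYP-D3(BJ)/def2-SVP, are used at both levels; one definition serves both members: right-hand side less left-hand side, taken between the reactant and the product, each at its lowest located minimum.

Taken at B3LYP/def2-SVP, the reaction energy is -27.3 kcal/mol in the 3-chlorophenyl member's case and -28.3 kcal/mol in the cyclopentyl member's; neither is named as the lower, since 1.0 kcal/mol is too close to call.

At B3LYP-D3(BJ)/def2-SVP the 3-chlorophenyl member shows a reaction energy of -27.7 kcal/mol, the cyclopentyl member one of -30.2 kcal/mol: a difference of 2.5 kcal/mol, and the cyclopentyl member lies lower.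

The difference, the cyclopentyl member's reaction energy less the 3-chlorophenyl member's, is what a formal exchange would cost or give: the cyclopentyl member's reaction forwards together with the 3-chlorophenyl member's backwards.

The shifts from B3LYP/def2-SVP to B3LYP-D3(BJ)/def2-SVP are -0.4 kcal/mol (the 3-chlorophenyl member) and -1.9 kcal/mol (the cyclopentyl member): the difference goes from -1.0 kcal/mol to -2.5 kcal/mol, a change of 1.5 kcal/mol.

From 148 reactions of this class 206 pairs were formed and counted: this change of level shifts a reaction energy by 1.0 kcal/mol and the difference within a pair by 0.7 kcal/mol, median sizes; in eight pairs out of ten the difference changes by at most 1.4 kcal/mol; for the 144 pairs that can be ranked at B3LYP/def2-SVP, the ranking at B3LYP-D3(BJ)/def2-SVP is the same in 125, reversed in none and too close to call in 19; this pair is one of the pairs counted for the class.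

Given a further pair from this class, the difference at B3LYP/def2-SVP is kept as the estimate at B3LYP-D3(BJ)/def2-SVP, with 1.4 kcal/mol either way covering eight cases out of ten; in 125 of the 144 ranked pairs the lower member stays the same; a difference changes by 0.7 kcal/mol in the median, a reaction energy on its own shifts by 1.0 kcal/mol: more, though not twice as much; the 1.4 kcal/mol reflects how the differences scatter, not how accurate either level is.

Held against that rule, this pair's difference changes by 1.5 kcal/mol, outside the rule's 1.4 kcal/mol; at B3LYP/def2-SVP no lower member can be named, while at B3LYP-D3(BJ)/def2-SVP the cyclopentyl member lies lower.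

How often such an estimate holds was counted on some computed cases of the class; for further cases it may hold less often.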